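Take a look at the board, class: `CC[N@H+:7](C[C@H](O)COc1cc2c(cc1OC)C(=O)[C@@H](C)OC2)[C@:9](Oc1ccccc1)(OC(C)(C)C)[O-:8].[O:3]=[c:5]1cccc[nH:1]1>>c1c(O[C@:9]([N:7](C[C@@H](COc2c(cc3c(CO[C@@H](C3=O)C)c2)OC)O)CC)([OH:8])OC(C)(C)C)cccc1.[n:1]1cccc[c:5]1[OH:3]`. The forecaster thought that the charge-separated adduct would be very poorly stabilised in the gas phase.

What can you read off the drawing yourself? In the substrate, N7 bears H7 and a positive charge, and O8 on C9 bears a negative charge. C9 also carries N7, a phenoxy group and a tert-butoxy group. In the pyridone, H1 is bonded to N1, and O3 is double-bonded to C5. Two bonds form, O8-H1 and H7-O3, and two break, N7-H7 and N1-H1. The drawing shows a proton relay by way of 2-pyridone that turns a zwitterionic tetrahedral adduct into the neutral one.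

What came next in the forecast? The forecaster reasoned that the bare alkoxide O8 would be a fierce base. It reasoned that N7 would be unusually acidic with three electronegative oxygens on the neighbouring carbon. The partners should lie ready in a tight cyclic arrangement, so little reorganisation would be needed. And the barrier? The forecaster expected it to reflect mostly the short motion of protons between well-prepared heavy atoms.

What about H7? Removing the charge separation should make the step strongly downhill, and the forecaster reasoned that the transition state would then be early for this proton. H7 should belong to N7 there, on a bond stretched beyond a normal ammonium length. The forecaster pictured O3 close to H7 in a short contact, with the oxygen gaining charge from the proton departing the ring nitrogen.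

Now to the calculation. OrbMol v2 (a neural network potential) provided the energies and geometries. The scale is gas-phase electronic energy, from the starting minimum; in that minimum the molecules form one complex.

What is the energy balance of the step? You find a reaction energy of -0.3 kcal/mol between the path's two minima, the products staying together as one complex. At this level, and between these two minima, the step is less downhill than the forecaster expected. And how high is the saddle point? The climb comes out as a barrier of 6.1 kcal/mol. The blind guess of 3.0 kcal/mol for the barrier lies 3.1 kcal/mol under the calculated value. The barrier counts from one conformer and arrangement of the partners, and a lower one may exist.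

Now take H1, bonded to N1 in the reactant and to O8 in the product. The computation shows N1-H1 of length 1.04 Å at the path's reactant end and an O8-H1 distance of 0.99 Å at the path's end. The transition state shows an N1-H1 separation of 1.37 Å at the transition state beside an O8-H1 distance of 1.14 Å in the transition state.

How far have the bonds changed there? The Wiberg bond orders stem from GFN2-xTB. The saddle point carries a bond order of 0.52 for O8-H1 at the transition state beside a bond order of 0.35 for N1-H1. For the two carbon-oxygen bonds, the transition state has a bond order of 1.14 for C9-O8 and a bond order of 1.38 for O3-C5.

Then turn to H7, bonded to N7 in the reactant and to O3 in the product. Here the saddle point carries a bond order of 0.69 for N7-H7 at the transition state beside a bond order of 0.20 for H7-O3. And the lengths? The computed structures give N7-H7 measuring 1.04 Å at the path's start. The transition state shows an N7-H7 length of 1.10 Å in the transition structure. The guess of 1.15 Å for N7-H7 is 0.05 Å longer than the calculated value.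

On the oxygen side you find H7-O3 measuring 1.00 Å at the product end. The saddle point has H7-O3 at 1.48 Å at the saddle point. The guess of 1.42 Å for H7-O3 is 0.06 Å shorter than the calculated value. The potential stands in for ωB97M-V with def2-TZVPD. To agree with DFT on similar steps, the energy of the saddle point was lowered by three tenths of a kcal/mol. Electronic energies include no zero-point energy, and a hydrogen moves in this step.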